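I start with the drawing, `[H]/N=[C:2](N)/[C:5](=N\[H])[C:8](/N)=[N:9]/C`. C2 carries an imine nitrogen with its hydrogen and an amino group. C2 is bonded to C5. C5 carries its own imine nitrogen, again with a hydrogen, and is bonded on to C8. C8 holds an amino group and is double-bonded to N9. N9 bears the methyl group. I read the chain as C2, C5, C8, N9, and I commit to that.

Now the product, `[H]/N=[C:2](\N)[N:9](C)[C:8](N)=[C:5]=N`. C2 keeps its imine nitrogen and its amino group. Its carbon neighbour is gone. C2 sits on N9 now. I write down the changes. C2-N9 forms. C5-C2 breaks. The whole amidine unit on C2 moves from one end of the chain to the other end. C8-C5 rises to a double bond. C8-N9 drops to a single bond. C5 ends up with two double bonds, one to C8 and one to its nitrogen. N9 ends up with three single bonds: to the methyl group, to C8 and to C2.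

What does the saddle point look like? The reacting atoms C2, C5, C8 and N9 form a ring of four atoms there. One bond of that ring is being made while another is being given up. That much I can settle from the structures.

Next I need energies, and a convention for them. I fix it once: what follows is electronic energy at B3LYP-D3(BJ)/def2-SVP in the gas phase wherever nothing else is named, with each barrier counted from the minimum at the reactant end of the path. The saddle point and the minima on both sides of it were optimised at that level. Every other level is a single point on those structures.

Here are my open questions. How high is the climb to this four-membered ring? How does the value move when I change the level and leave the structures alone? Which way does each change go?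

I take the shifts one at a time. I begin by leaving out the dispersion term and keeping everything else: in electronic energy in the gas phase, the change from B3LYP-D3(BJ)/def2-SVP to B3LYP/def2-SVP//B3LYP-D3(BJ)/def2-SVP moves the barrier, counted from the minimum at the reactant end of the path, by 0.2 kcal/mol, which counts as about the same. Then the next level in line: in electronic energy in the gas phase, the change from B3LYP-D3(BJ)/def2-SVP to M06-2X/def2-TZVP//B3LYP-D3(BJ)/def2-SVP lowers the barrier, counted from the minimum at the reactant end of the path, by 2.4 kcal/mol. Then the remaining one: in electronic energy in the gas phase, the change from B3LYP-D3(BJ)/def2-SVP to ωB97M-V/def2-TZVP//B3LYP-D3(BJ)/def2-SVP lowers the barrier, counted from the minimum at the reactant end of the path, by 2.7 kcal/mol.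

Now the barriers themselves, in the same order of levels. According to the calculation, keeping the structures of the saddle point and of the minima on both sides as B3LYP-D3(BJ)/def2-SVP gave them, the barrier in electronic energy above the minimum at the reactant end of the path in the gas phase is 69.5 kcal/mol at B3LYP-D3(BJ)/def2-SVP, 69.3 kcal/mol at B3LYP/def2-SVP, 67.0 kcal/mol at M06-2X/def2-TZVP and 66.7 kcal/mol at ωB97M-V/def2-TZVP.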